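`C[C@H:9]1[CH:2]=[C:1](c2ccccc2F)[O:6]1>>C/[CH:9]=[CH:2]/[C:1](c1ccccc1F)=[O:6]`

`C[Si](C)(C)C[C:1]1=[CH:2][C@H:9](C)[O:6]1>>C[Si](C)(C)C[C:1](/[CH:2]=[CH:9]/C)=[O:6]`

One class holds both reactions shown: taken from left to right as drawn, either one is a four-electron ring opening of a 2H-oxete.

A single group separates the two structures: the substituent on C1 is a 2-fluorophenyl group in the 2-fluorophenyl member and a (trimethylsilyl)methyl group in the (trimethylsilyl)methyl member. The left-hand side of each reaction is a four-membered ring that holds one oxygen atom. Its atoms run O6, C1, C2, C9, with the carbon-carbon double bond between C1 and C2 and a methyl group on C9. The right-hand side of each reaction is an open-chain ketone with C1 as its carbonyl carbon and a carbon-carbon double bond between C2 and C9. In both members the O6-C9 bond breaks, and the ring is gone. O6-C1 rises to a double bond, C2-C9 rises to a double bond, and C1-C2 drops to a single bond. The changed group sits directly on C1, an atom whose bonds change: on the left-hand side on a carbon of the ring double bond, on the right-hand side on the carbonyl carbon. In the 2-fluorophenyl member the fluorine stands on the benzene carbon neighbouring the one bonded to C1. In the (trimethylsilyl)methyl member a methylene carbon is bonded to C1, and the silicon atom stands on that methylene carbon.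

Both reaction energies are defined alike: the difference between the reactant and the product, each at its lowest located minimum, with the left-hand side subtracted; reaction energies are ranked with their signs, the more negative being the lower, and not ranked at 1.0 kcal/mol or less apart; reactants and products keep the structures optimised at B3LYP-D3(BJ)/def2-SVP, at whichever level their energy is computed; gas phase and electronic energy are common to the four reaction energies. Taken at B3LYP/def2-SVP, the reaction energy is -24.6 kcal/mol in the 2-fluorophenyl member's case and -27.5 kcal/mol in the (trimethylsilyl)methyl member's, so that the (trimethylsilyl)methyl member lies 2.9 kcal/mol lower. The reaction energies at B3LYP-D3(BJ)/def2-SVP are -25.1 kcal/mol (the 2-fluorophenyl member) and -28.2 kcal/mol (the (trimethylsilyl)methyl member); the two differ by 3.1 kcal/mol, with the (trimethylsilyl)methyl member the lower. Subtracting the 2-fluorophenyl member's reaction energy from the (trimethylsilyl)methyl member's gives the energy of a formal exchange: the (trimethylsilyl)methyl member's reaction forwards, the 2-fluorophenyl member's backwards. The 2-fluorophenyl member's reaction energy shifts by -0.5 kcal/mol between B3LYP/def2-SVP and B3LYP-D3(BJ)/def2-SVP; the (trimethylsilyl)methyl member's shifts by -0.7 kcal/mol; the difference reads -2.9 kcal/mol at B3LYP/def2-SVP and -3.1 kcal/mol at B3LYP-D3(BJ)/def2-SVP and so changes by 0.2 kcal/mol. For this class the count runs over 368 pairs, which draw on 264 reactions: 0.3 kcal/mol is the median size of a difference's change, 0.6 kcal/mol that of a reaction energy's shift; in eight pairs out of ten the change is 0.6 kcal/mol or less; a lower member is named at B3LYP/def2-SVP in 310 pairs; at B3LYP-D3(BJ)/def2-SVP that member stays lower in 297, gives way in none, and the call is too close in 13; that count includes this pair. Looking ahead to the next pair of this class, take the difference at B3LYP-D3(BJ)/def2-SVP to be its value at B3LYP/def2-SVP: within 0.6 kcal/mol of that value eight times out of ten; of the 310 ranked pairs the ranking survives in 297; single reaction energies are shifted at least twice as much, 0.6 kcal/mol against 0.3 kcal/mol in the median; agreement between the two settings is counted; the accuracy of either level is a separate matter. For this pair the rule is off by 0.2 kcal/mol, a miss within the 0.6 kcal/mol that covers eight pairs in ten; the ranking is the same both times: the (trimethylsilyl)methyl member lies lower at B3LYP/def2-SVP and at B3LYP-D3(BJ)/def2-SVP.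

How often such an estimate holds was counted on some computed cases of the class; for further cases it may hold less often.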